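I start with the drawing. The step reads `CC[C:5]#[N+:8][N-:1]C.c1ccc([C:4]#[CH:2])nc1>>CC[c:5]1[n:8][n:1](C)[c:4](-c2ccccn2)[cH:2]1`.

What sits on the reacting atoms? C5 carries an ethyl group. N1 carries a methyl group. N8 stands between them, bonded to both C5 and N1. On the other partner, C4 carries a pyridine ring, attached through the ring carbon next to the ring nitrogen. C2 is the terminal carbon and carries a hydrogen.

Two bonds must form: C5-C2 and N1-C4. I count the atoms of the new ring in the drawn product: C5, N8, N1, C4 and C2. That makes a five-membered ring, and the ethyl group, the methyl group and the pyridine ring all stay on it.

As drawn, from left to right, this step is a 1,3-dipolar cycloaddition of a nitrile imine to an alkyne.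

I fix the structures now. The saddle point and the minima on both sides were optimised at B3LYP-D3(BJ)/def2-SVP. Every other level is a single point on those structures. That leaves me with open questions. What does each other level do to the barrier? How high is the barrier at each level? And what happens to the reaction energy?

The setting, unless another is named: electronic energy, B3LYP-D3(BJ)/def2-SVP, the gas phase, with a barrier measured from the separated molecules.

I take the shifts next. I keep the basis set and change the functional.

Set against B3LYP-D3(BJ)/def2-SVP, ωB97X-D/def2-SVP//B3LYP-D3(BJ)/def2-SVP raises the barrier, counted from the separated molecules, by 2.9 kcal/mol; both barriers are in electronic energy in the gas phase.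

Now I take the same functional with the other basis set.

Set against B3LYP-D3(BJ)/def2-SVP, ωB97X-D/def2-TZVP//B3LYP-D3(BJ)/def2-SVP raises the barrier, counted from the separated molecules, by 5.4 kcal/mol; both barriers are in electronic energy in the gas phase.

Now for the barriers, in the same order. I begin where the structures were found, with a 0.7 kcal/mol barrier at B3LYP-D3(BJ)/def2-SVP in the gas phase, in electronic energy, above the separated molecules. The next entry is a 3.6 kcal/mol barrier at ωB97X-D/def2-SVP//B3LYP-D3(BJ)/def2-SVP in the gas phase, in electronic energy, above the separated molecules. The third entry is a 6.1 kcal/mol barrier at ωB97X-D/def2-TZVP//B3LYP-D3(BJ)/def2-SVP in the gas phase, in electronic energy, above the separated molecules.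

Next I compare the two sides as separate molecules. I keep the same order of levels. The step starts with a reaction energy of -115.6 kcal/mol at B3LYP-D3(BJ)/def2-SVP in the gas phase, in electronic energy, between the separate, relaxed molecules of the two sides. Beside it I write a reaction energy of -124.1 kcal/mol at ωB97X-D/def2-SVP//B3LYP-D3(BJ)/def2-SVP in the gas phase, in electronic energy, between the separate, relaxed molecules of the two sides. The third entry is a reaction energy of -114.9 kcal/mol at ωB97X-D/def2-TZVP//B3LYP-D3(BJ)/def2-SVP in the gas phase, in electronic energy, between the separate, relaxed molecules of the two sides.

One question remains, and it concerns the starting point. The two partners also form a complex. What barrier stands above it? The step has a 6.6 kcal/mol barrier at B3LYP-D3(BJ)/def2-SVP in the gas phase, in electronic energy, above the complex of the two partners. Counted from the complex of the two partners the barrier in electronic energy at B3LYP-D3(BJ)/def2-SVP in the gas phase is 5.9 kcal/mol higher than counted from the separated molecules. One caution: in a basis of this size each partner borrows the other's basis functions once the two are close, which lowers the complex and the transition state by a few kcal/mol against the separated molecules (basis-set superposition).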